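How far along its path does the saddle point of this step lie, and where does that stand among steps of its kind?

Let us take this slowly. Begin at the reactant end of the path, before any bond has started to change, with the reaction as drawn: `C/[N:6]=[N+:3](\C)[N-:1]C(=O)CC#N.C[C:5]#[CH:4]>>C[N:6]1[N:3](C)[N:1](C(=O)CC#N)[CH:4]=[C:5]1C`.

As drawn, from left to right, this step is a 1,3-dipolar cycloaddition of an azimine to an alkyne.

Look at the azimine, `C/[N:6]=[N+:3](\C)[N-:1]C(=O)CC#N`, atom by atom. Its chain of three nitrogens runs N6, N3, N1. N6 is a terminal nitrogen that carries a methyl group, and a double bond joins it to N3. N3, the central nitrogen, carries another methyl group and the formal plus charge. N1, the other terminal nitrogen, carries the formal minus charge and is bonded to a carbonyl carbon. That carbonyl carbon belongs to an acyl group, in which a methylene group stands between the carbonyl carbon and a cyano group. The two ends of the chain therefore differ as drawn: a methyl group sits on N6 and the acyl group on N1.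

The other molecule, `C[C:5]#[CH:4]`, is propyne. Its triple bond joins C5, which bears a methyl group, to C4, the terminal carbon, which bears a hydrogen.

Now read across the arrow. Two bonds form: N6-C5 is a new bond, and N1-C4 is a new bond. The methyl-bearing nitrogen N6 thus meets the methyl-bearing carbon C5, and the acyl-bearing nitrogen N1 meets the hydrogen-bearing carbon C4. N6-N3 drops to a single bond, and C5-C4 drops to a double bond. N3-N1 is drawn as a single bond on both sides of the arrow. No bond breaks as drawn. The product, `C[N:6]1[N:3](C)[N:1](C(=O)CC#N)[CH:4]=[C:5]1C`, is a neutral five-membered ring of N6, N3, N1, C4 and C5, with no formal charges left. Each substituent stays where it was: methyl groups on N6, N3 and C5, the acyl group on N1, and the hydrogen on C4.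

Along the path, at the saddle point, the reacting atoms form a ring of five atoms.

A bond's progress is the share made of its change in Wiberg bond order from end to end of the path; the energies, electronic, in the gas phase, at B3LYP-D3(BJ)/def2-SVP, count from the complex of the two partners.

The step has a barrier of 13.8 kcal/mol and a reaction energy of -51.5 kcal/mol.

At the saddle point N6-C5 measures 2.17 Å (bond order 0.34) and N1-C4 measures 2.12 Å (bond order 0.33).

There the two forming bonds have come 31% of their way on the mean; in its class, 158 steps computed alike, the median is 30% and eight of ten lie between 28% and 32%: this step lies at the upper edge of that span, within a point of its end.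

Cut in two at their median reaction energy, -51.5 kcal/mol, these steps stand so: the more downhill half has its saddle points at a median of 29%, the other half at 30%: within a point of each other: in this class the two halves do not part; this step is of the more downhill half.

Its class beside two others computed alike, in the order of their median reaction energies; each gives that median and the median of how far the bonds have come at the saddle points: this step's own class, 158 steps: -51.5 kcal/mol, 30%; 174 steps of the kind a 6 pi electrocyclic ring closure: -22.7 kcal/mol, 40%; 152 steps of the kind a [1,5]-sigmatropic shift of a silyl group around a cyclopentadiene ring: +1.4 kcal/mol, 51%.

On a next step of this step's class allow for 2 points to either side of the class's median: eight of ten or more of its steps lie within that.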